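Exam question: how far does the barrier for the addition of `N#Cc1cccc([CH:9]=[O:4])c1` to `C[CH:6]=[C:7]=O` differ from level to level of theory, with the structures kept as optimised at one level?

C6-C9 and C7-O4 are the two bonds that must form. C6-C7 drops to a single bond, and C9-O4 drops to a single bond. The methyl group stays on C6, and the aryl ring with its cyano group stays on C9. The drawn product `C[C@@H:6]1[C:7](=O)[O:4][C@H:9]1c1cccc(C#N)c1` has a four-membered ring of C6, C7, O4 and C9, and C7 keeps its carbonyl oxygen.

The saddle point of this step and the minima on both sides were optimised at B3LYP-D3(BJ)/def2-SVP in gas phase. Every other level is a single point on those geometries, and five such levels stand beside it. What does each of them do to the barrier, what barrier does each then give, and what reaction energy goes with each?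

What follows is electronic energy at B3LYP-D3(BJ)/def2-SVP in the gas phase wherever nothing else is named, with each barrier counted from the separated molecules. The first level to take up differs from the geometry's own by the dispersion term, and here at B3LYP-D3(BJ)/def2-SVP, in electronic energy, the D3(BJ) dispersion term lowers the barrier, counted from the separated molecules, by 4.5 kcal/mol. Three of the remaining levels share a functional and differ in basis set. For the first of the three, set against B3LYP-D3(BJ)/def2-SVP, M06-2X/6-31G(d)//B3LYP-D3(BJ)/def2-SVP raises the barrier, counted from the separated molecules, by 4.9 kcal/mol, both in electronic energy in the gas phase. For the second, set against B3LYP-D3(BJ)/def2-SVP, M06-2X/6-311+G(d,p)//B3LYP-D3(BJ)/def2-SVP raises the barrier, counted from the separated molecules, by 6.9 kcal/mol, both in electronic energy in the gas phase. For the third, set against B3LYP-D3(BJ)/def2-SVP, M06-2X/def2-TZVP//B3LYP-D3(BJ)/def2-SVP raises the barrier, counted from the separated molecules, by 7.0 kcal/mol, both in electronic energy in the gas phase. The remaining level has a functional of its own, and for it set against B3LYP-D3(BJ)/def2-SVP, ωB97X-D/def2-TZVP//B3LYP-D3(BJ)/def2-SVP raises the barrier, counted from the separated molecules, by 7.2 kcal/mol, both in electronic energy in the gas phase.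

With the shifts in hand, how high is each barrier? The calculation opens with a barrier in electronic energy above the separated molecules at B3LYP-D3(BJ)/def2-SVP in the gas phase that comes to 16.4 kcal/mol. The dispersion-free single point then shows a barrier in electronic energy above the separated molecules at B3LYP/def2-SVP//B3LYP-D3(BJ)/def2-SVP in the gas phase that comes to 20.9 kcal/mol. The three levels that share a functional come next, in the same sequence: the first shows a barrier in electronic energy above the separated molecules at M06-2X/6-31G(d)//B3LYP-D3(BJ)/def2-SVP in the gas phase that comes to 21.3 kcal/mol, and the second shows a barrier in electronic energy above the separated molecules at M06-2X/6-311+G(d,p)//B3LYP-D3(BJ)/def2-SVP in the gas phase that comes to 23.3 kcal/mol. The third shows a barrier in electronic energy above the separated molecules at M06-2X/def2-TZVP//B3LYP-D3(BJ)/def2-SVP in the gas phase that comes to 23.4 kcal/mol. The remaining level shows a barrier in electronic energy above the separated molecules at ωB97X-D/def2-TZVP//B3LYP-D3(BJ)/def2-SVP in the gas phase that comes to 23.6 kcal/mol.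

Each level also has its own energy for the whole step. What is that energy, level by level? The geometry's own level gives a reaction energy of -30.3 kcal/mol in electronic energy between the separate, relaxed molecules of the two sides at B3LYP-D3(BJ)/def2-SVP in the gas phase. The dispersion-free single point comes out with a reaction energy of -25.1 kcal/mol in electronic energy between the separate, relaxed molecules of the two sides at B3LYP/def2-SVP//B3LYP-D3(BJ)/def2-SVP in the gas phase. The first of the three levels sharing a functional shows a reaction energy of -35.3 kcal/mol in electronic energy between the separate, relaxed molecules of the two sides at M06-2X/6-31G(d)//B3LYP-D3(BJ)/def2-SVP in the gas phase, and the second shows a reaction energy of -30.7 kcal/mol in electronic energy between the separate, relaxed molecules of the two sides at M06-2X/6-311+G(d,p)//B3LYP-D3(BJ)/def2-SVP in the gas phase. The third shows a reaction energy of -30.2 kcal/mol in electronic energy between the separate, relaxed molecules of the two sides at M06-2X/def2-TZVP//B3LYP-D3(BJ)/def2-SVP in the gas phase. The remaining level closes the series with a reaction energy of -31.3 kcal/mol in electronic energy between the separate, relaxed molecules of the two sides at ωB97X-D/def2-TZVP//B3LYP-D3(BJ)/def2-SVP in the gas phase.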